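What does it cost to take the adduct from left to right in `Fc1ccc(C(c2ccc(F)cc2)[S@H+:1][SiH2-:4])cc1>>Fc1ccc(C(c2ccc(F)cc2)[S:1][SiH3:4])cc1`, and where on that path does the transition state stand?

The step drawn here, read from left to right, is a shift of a hydrogen from sulfur to silicon in the Lewis adduct of a silylene with a single thiol molecule, the second half of the insertion into the S-H bond, computed in the gas phase.

Start with the atoms. S1 has three partners: H1, Si4 and a carbon that bears two para-fluorophenyl rings and one hydrogen. S1 also carries the formal positive charge. Si4 carries the formal negative charge and holds two hydrogens of its own besides S1. Across the arrow, Si4-H1 forms and S1-H1 breaks. S1 and Si4 are joined on both sides, and neither formal charge remains in the product. H1 therefore moves between two atoms that are bonded to each other.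

What lengths mark the two ends of the path, and what lengths mark the saddle point? The hydrogen begins with S1-H1 measuring 1.35 Å at the reactant end of the path and arrives with Si4-H1 measuring 1.49 Å at the product end of the path. Between those ends lie lengths of 1.68 Å for Si4-H1 and 1.59 Å for S1-H1 at the transition state.

For the bonds and atoms that come next, bond orders are Wiberg bond orders in the IAO basis and charges are IAO charges, at B3LYP-D3(BJ)/def2-SVP. How far has each bond come at the saddle point? The optimised structure has an Si4-H1 bond order of 0.51 at the transition state and an S1-H1 bond order of 0.47. Si4-H1 has made 54% of its change in bond order, and S1-H1 has made 54% of its change in bond order. This is a central transition state, and the path runs in one stage.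

Do the drawn formal charges, plus on S1 and minus on Si4, describe how charge sits on these atoms, and where does charge go as the hydrogen crosses? The calculation starts from Si4 with a charge of -0.08 e at the reactant end of the path and S1 with a charge of 0.20 e. At the saddle point it has Si4 with a charge of 0.16 e at the transition state and S1 with a charge of -0.03 e. What does the travelling hydrogen itself carry? It appears as H1 with a charge of 0.10 e at the reactant end of the path and then as H1 with a charge of 0.06 e at the transition state.

How high, then, is the climb? Unless the sentence names something else, read every energy as electronic energy at ωB97M-V/def2-TZVP on geometries from B3LYP-D3(BJ)/def2-SVP in the gas phase and every barrier as measured from the reactant at its lowest located minimum. For this shift the calculation gives an 18.3 kcal/mol barrier at ωB97M-V/def2-TZVP//B3LYP-D3(BJ)/def2-SVP in the gas phase, in electronic energy, above the reactant at its lowest located minimum.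

Where does the step end? Beyond the saddle point, the path closes with a reaction energy of -46.3 kcal/mol at ωB97M-V/def2-TZVP//B3LYP-D3(BJ)/def2-SVP in the gas phase, in electronic energy, between the reactant and the product, each at its lowest located minimum.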